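What can be read from the drawings alone? In the nitrile oxide `FC(F)(F)[C:9]#[N+:5][O-:1]`, C9 carries the trifluoromethyl group and O1 stands at the other end of the chain, bonded to N5. The partner `O=C1C=CC(=O)C(Cl)=C1` is a ring of six carbons with two carbonyl groups and one chlorine. The drawing for paths 3 and 4, `O=C1C=CC(=O)[CH:4]=[C:2]1Cl`, marks C2, which bears the chlorine, and C4, which bears a hydrogen; a carbonyl carbon stands next to each. The drawing for paths 1 and 2, `O=C1C=C(Cl)C(=O)[CH:10]=[CH:3]1`, marks the other ring double bond, C10-C3, where each carbon bears a hydrogen and again stands next to a carbonyl carbon.

Which atoms can meet? C9 and O1 must each find one carbon of a ring double bond, and there are four ways to do it. On path 1, C9-C3 and O1-C10 form. On path 2, C9-C10 and O1-C3 form. On path 3, C9-C2 and O1-C4 form. On path 4, C9-C4 and O1-C2 form. Each path makes two new bonds, and at each transition state the reacting atoms form a ring of five atoms.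

What could the structures suggest about the four barriers? The forecaster reasoned that attack on C2-C4 would cost more than attack on C10-C3, because C2 would have to carry the chlorine, the ring junction and the new ring bond at once. Within the chlorinated pair, path 4 should sit below path 3, because it would put the small oxygen O1 on C2. Path 3 was expected to set the carbon bearing the trifluoromethyl group against the chlorine. Within the other pair, the forecaster thought that the chlorine's pull on its neighbouring carbonyl would make C3 the more electrophilic site. Although the nucleophilic end of a nitrile oxide is the oxygen, the forecaster then mistook path 1, with C9 on C3 and O1 on C10, for the matched pairing, and so expected path 2 to lie somewhat above it.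

The level is ωB97M-V/def2-TZVP//B3LYP-D3(BJ)/def2-SVP in the gas phase and the energies are given in electronic energy, unless something else is named; a barrier is counted from the separated molecules. The blind forecast that the barriers would rise in the order path 1, path 2, path 4 and path 3 holds as far as the calculation tells them apart: in rising order of the barrier in electronic energy above the separated molecules at ωB97M-V/def2-TZVP//B3LYP-D3(BJ)/def2-SVP in the gas phase: path 1, 10.3 kcal/mol, and path 2, 10.5 kcal/mol, and path 4, 11.1 kcal/mol, about the same; path 3, 14.4 kcal/mol.

Can paths 1 and 2 really be told apart? The barrier in electronic energy above the separated molecules at ωB97M-V/def2-TZVP//B3LYP-D3(BJ)/def2-SVP in the gas phase of path 1 and that of path 2 lie 0.2 kcal/mol apart, which counts as about the same. Path 1 and path 2 lie too close to name a winner. And the other two paths, set against path 1? The barrier in electronic energy above the separated molecules at ωB97M-V/def2-TZVP//B3LYP-D3(BJ)/def2-SVP in the gas phase of path 1 and that of path 4 lie 0.8 kcal/mol apart, which counts as about the same. Next, the barrier in electronic energy above the separated molecules at ωB97M-V/def2-TZVP//B3LYP-D3(BJ)/def2-SVP in the gas phase of path 1 lies 4.1 kcal/mol below that of path 3.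

What do the four transition states look like? The terms need fixing at this point: bond orders are Wiberg bond orders in the IAO basis and charges are IAO charges, at B3LYP-D3(BJ)/def2-SVP. The transition state is early in all four paths. How far have the new bonds come on each path? The two forming bonds have made 27% of their change in bond order on average at the transition state of path 1, and the two forming bonds have made 28% of their change in bond order on average at the transition state of path 2. Likewise, the two forming bonds have made 30% of their change in bond order on average at the transition state of path 3, and the two forming bonds have made 26% of their change in bond order on average at the transition state of path 4.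

How evenly is the bond making shared out? The optimised structures show a synchronicity of 0.82 at the transition state of path 1 and a synchronicity of 0.85 at the transition state of path 2. The other pair shows a synchronicity of 0.88 at the transition state of path 3 and a synchronicity of 0.67 at the transition state of path 4. Which bond stands where on path 4? At the transition state of path 4, O1-C2 is less advanced than C9-C4.

Which charges sit on the carbons under attack? The ring carbons of path 1 carry -0.18 e on C3 at the transition state of path 1 and -0.14 e on C10. Those of path 2 carry -0.18 e on C10 at the transition state of path 2 and -0.14 e on C3. Those of path 3 carry -0.06 e on C2 at the transition state of path 3 and -0.14 e on C4. Those of path 4 carry -0.19 e on C4 at the transition state of path 4 and -0.03 e on C2.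

One question remains: what do the closed rings come to, measured from the starting molecules? In rising order of the reaction energy in electronic energy between the separate, relaxed molecules of the two sides at ωB97M-V/def2-TZVP//B3LYP-D3(BJ)/def2-SVP in the gas phase: path 4, -45.8 kcal/mol, and path 1, -45.0 kcal/mol, and path 2, -44.8 kcal/mol, about the same; path 3, -41.0 kcal/mol.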